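`[CH:5]#[N+:4][NH-:2].C[C:3](CC#N)=[CH2:6]`

The ring in which the bonds change at the saddle point has five atoms, N2, N4, C5, C6 and C3, taken from the two molecules of `[CH:5]#[N+:4][NH-:2].C[C:3](CC#N)=[CH2:6]>>C[C@:3]1(CC#N)[NH:2][N:4]=[CH:5][CH2:6]1`. As drawn, from left to right, this step is a 1,3-dipolar cycloaddition of a nitrile imine to an alkene. In `[CH:5]#[N+:4][NH-:2]`, C5 carries one hydrogen and is triply bonded to N4, which bears the positive charge; N2 carries one hydrogen and the negative charge. In `[CH2:6]=[C:3](C)CC#N`, C3 bears a methyl group and a cyanomethyl group, and C6 is the methylene end of the double bond. N2-C3 forms, and C5-C6 forms. C6-C3 drops to a single bond. In the product, `C[C@@:3]1(CC#N)[CH2:6][CH:5]=[N:4][NH:2]1`, C5-N4 is drawn as a double bond, and the five-membered ring is closed.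

The saddle point and the minima on both sides were optimised at B3LYP-D3(BJ)/def2-SVP in the gas phase, and every other level here is a single point on those structures. How high is the barrier to making this ring? How much energy separates the two sides? And how far do those numbers differ from level to level? Unless something else is named, an energy here is an electronic energy at B3LYP-D3(BJ)/def2-SVP in the gas phase and a barrier is counted from the separated molecules. The calculation starts from a barrier of 4.1 kcal/mol at B3LYP-D3(BJ)/def2-SVP in the gas phase, in electronic energy, above the separated molecules. For the whole step it has a -64.5 kcal/mol reaction energy at B3LYP-D3(BJ)/def2-SVP in the gas phase, in electronic energy, between the separate, relaxed molecules of the two sides.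

Now for a change of method on the basis set of the geometry's own level. Next comes a barrier of 6.8 kcal/mol at ωB97X-D/def2-SVP//B3LYP-D3(BJ)/def2-SVP in the gas phase, in electronic energy, above the separated molecules. The two sides of the step stand at a -73.1 kcal/mol reaction energy at ωB97X-D/def2-SVP//B3LYP-D3(BJ)/def2-SVP in the gas phase, in electronic energy, between the separate, relaxed molecules of the two sides. Put against the starting level, from B3LYP-D3(BJ)/def2-SVP to ωB97X-D/def2-SVP//B3LYP-D3(BJ)/def2-SVP the barrier, counted from the separated molecules, rises by 2.7 kcal/mol; both barriers are in electronic energy in the gas phase.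

Staying with that method, the next move is to a new basis set. The saddle point now comes out with a barrier of 7.2 kcal/mol at ωB97X-D/6-311+G(d,p)//B3LYP-D3(BJ)/def2-SVP in the gas phase, in electronic energy, above the separated molecules. The overall step carries a -69.8 kcal/mol reaction energy at ωB97X-D/6-311+G(d,p)//B3LYP-D3(BJ)/def2-SVP in the gas phase, in electronic energy, between the separate, relaxed molecules of the two sides. Against the starting level, from B3LYP-D3(BJ)/def2-SVP to ωB97X-D/6-311+G(d,p)//B3LYP-D3(BJ)/def2-SVP the barrier, counted from the separated molecules, rises by 3.1 kcal/mol; both barriers are in electronic energy in the gas phase.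

One method remains. The calculation here gives a barrier of 5.8 kcal/mol at PBE0-D3(BJ)/def2-TZVP//B3LYP-D3(BJ)/def2-SVP in the gas phase, in electronic energy, above the separated molecules. Across the step it has a -68.8 kcal/mol reaction energy at PBE0-D3(BJ)/def2-TZVP//B3LYP-D3(BJ)/def2-SVP in the gas phase, in electronic energy, between the separate, relaxed molecules of the two sides. Set beside the starting level, from B3LYP-D3(BJ)/def2-SVP to PBE0-D3(BJ)/def2-TZVP//B3LYP-D3(BJ)/def2-SVP the barrier, counted from the separated molecules, rises by 1.7 kcal/mol; both barriers are in electronic energy in the gas phase.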